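How much of a barrier hangs on the one group that an aldehyde carbon carries? The case at hand is a chlorinated diene adding across a carbonyl group, drawn for the oxazol-2-yl member as `Cl[C:7]1=[CH:5][CH:4]=[CH:8]C1.c1coc([CH:1]=[O:6])n1>>Cl[C@@:7]12C[C@@H:8]([CH:4]=[CH:5]1)[C@@H:1](c1ncco1)[O:6]2`. The diene is `Cl[C:7]1=[CH:5][CH:4]=[CH:8]C1` and the aldehyde is `c1coc([CH:1]=[O:6])n1`. Two bonds form, C8-C1 and C7-O6, and the reacting atoms make a ring of six atoms at an endo transition state. In the drawing, C4-C5 rises to a double bond, while C8-C4, C5-C7 and C1-O6 each drop to a single bond. The propyl member keeps the same diene and brings the aldehyde `CCC[CH:1]=[O:6]`, with a propyl chain in place of the oxazol-2-yl ring. The change therefore sits directly on C1, an atom where a new bond forms. What does it do to the barrier, and which of the two new bonds answers to it?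

For the energies that come, here the level is ωB97M-V/def2-TZVP//B3LYP-D3(BJ)/def2-SVP in the gas phase, energies are told in electronic energy and a barrier is measured from the separated molecules, save where something else is named. In the calculation, from the oxazol-2-yl member to the propyl member the barrier in electronic energy above the separated molecules at ωB97M-V/def2-TZVP//B3LYP-D3(BJ)/def2-SVP in the gas phase goes up by 4.6 kcal/mol, from 16.3 kcal/mol to 20.9 kcal/mol. Beside it, the barrier in electronic energy above the separated molecules at B3LYP-D3(BJ)/def2-SVP in the gas phase for the propyl member, 18.1 kcal/mol, is higher than that for the oxazol-2-yl member, 14.5 kcal/mol.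

Now the two transition states. By bond order is meant the Wiberg bond order in the IAO basis, at B3LYP-D3(BJ)/def2-SVP. The group stands on C1, and the bond to start with is C8-C1. The optimised structures have 1.96 Å for C8-C1 and 2.03 Å for C7-O6 at the transition state of the oxazol-2-yl member, and 1.94 Å for C8-C1 and 2.10 Å for C7-O6 at the transition state of the propyl member. The two members are about the same in the C8-C1 distance and the mean share of their change in bond order that the two forming bonds have made, all at the transition state.

What of C7-O6, the bond between the chlorine-bearing C7 and the carbonyl oxygen O6? C7-O6 at the transition state of the propyl member, 2.10 Å, is longer than that bond at the transition state of the oxazol-2-yl member, 2.03 Å. Within the propyl member, C8-C1 is further along than C7-O6 at the transition state of the propyl member. How evenly do the two new bonds change in each member? The synchronicity at the transition state of the propyl member, 0.75, is smaller than that at the transition state of the oxazol-2-yl member, 0.82, and the transition state is central in both members.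

The step ends in the bicyclic products `Cl[C@]12C=C[C@H](C1)[C@@H](c1ncco1)O2` and `CCC[C@@H]1O[C@]2(Cl)C=C[C@H]1C2`. The reaction energy in electronic energy between the separate, relaxed molecules of the two sides at ωB97M-V/def2-TZVP//B3LYP-D3(BJ)/def2-SVP in the gas phase for the oxazol-2-yl member, -13.6 kcal/mol, is lower than that for the propyl member, -12.3 kcal/mol.

Does the C7-O6 distance go along with the barrier in this pair?

In this pair the lower barrier in electronic energy above the separated molecules at ωB97M-V/def2-TZVP//B3LYP-D3(BJ)/def2-SVP in the gas phase goes with the shorter C7-O6 distance at the transition state.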